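I begin with what the forecaster had. It saw the drawn structures and the bonds marked to change. It saw no energy and no length. I start from the same drawing: `c1c2ccccc2ccc1[N:3]([CH2:1])C(c1ccccc1)=O.[CH:7](=[CH2:9])C(=O)OC>>c1cc2c(cc([N:3](C(c3ccccc3)=O)[CH2:1][CH2:9][CH:7]C(=O)OC)cc2)cc1`.

The step is an attack of a carbon radical on an alkene with an acceptor group.

I read the atoms one at a time. C1 is a methylene end on N3. N3 also bears a benzoyl group and a naphthyl ring. C9 is the terminal carbon of the alkene in the methyl acrylate. C7 is the alkene carbon that bears the ester group. C1-C9 forms. C9-C7 turns into a single bond. In the product the radical centre stands on C7. That much is settled, and I move on to the reasoning.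

The forecaster reasoned that the lone pair on N3 made the radical at C1 nucleophilic. It thought the benzoyl group and the naphthyl ring would weaken that donation. The forecaster judged the acrylate a well-matched partner, with a large acceptor-orbital coefficient at C9. Polar charge transfer should lower the barrier. The step should be clearly exothermic, and the transition state should come early. The forecaster assumed that dispersion and stacking would hold the two partners together before reaction. It reasoned that part of this attraction would have to be given up to bring C1 to C9. It expected a further free-energy penalty from the stiffening of soft modes. The forecaster inferred a value for the forming C1-C9 bond from that early transition state.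

Now I turn to the calculation. Barriers count from the complex of the two partners, as gas-phase free energy (low modes after Grimme, 1 atm and 298 K). A neural network potential named OrbMol v2 supplied both energies and geometries.

I take the height of the step now. The calculation puts it at a barrier of 7.6 kcal/mol. The blind guess of 8.5 kcal/mol for the barrier came out 0.9 kcal/mol too high. One conformer and arrangement of the partners was followed, and a lower one may exist.

Then the energy balance of the step. The two minima differ by a reaction energy of -17.7 kcal/mol, between the path's two minima.

Now the geometry, bond by bond. The alkene bond of the acrylate shows C9-C7 measuring 1.33 Å at the path's start, C9-C7 measuring 1.36 Å at the saddle point and C9-C7 measuring 1.49 Å at the product end. The bond from the radical carbon to nitrogen shows an N3-C1 distance of 1.38 Å in the path's first minimum, N3-C1 measuring 1.38 Å at the saddle point and N3-C1 measuring 1.46 Å at the end of the path.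

One bond remains, the new one. The product has C1-C9 of length 1.54 Å at the path's product end. The computed saddle point has C1-C9 at 2.25 Å at the saddle point. The guess of 2.32 Å for C1-C9 ended up 0.07 Å too long. The potential approximates ωB97M-V in def2-TZVPD.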